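`COc1ccc([C:5]2=[CH:2][CH2:4][O:9][C:1](=O)[C@H:6]2C)cc1`

A para-methoxyphenyl group sits on C5 and a methyl group on the neighbouring C6 in the reaction `COc1ccc([C:5]2=[CH:2][CH2:4][O:9][C:1](=O)[C@H:6]2C)cc1>>COc1ccc(/[C:5]([CH:2]=[CH2:4])=[CH:6]\C)cc1.O=[C:1]=[O:9]`. As drawn, from left to right, this step is a retro-hetero-Diels-Alder loss of carbon dioxide from a 3,6-dihydro-2-pyranone to a diene. The reactant `COc1ccc([C:5]2=[CH:2][CH2:4][O:9][C:1](=O)[C@H:6]2C)cc1` contains a six-membered ring of C1, C6, C5, C2, C4 and O9. C1 is the carbonyl carbon of the ring ester: it bears the exocyclic oxygen and is bonded to the ring oxygen O9 and to C6. C6 is a stereocentre and carries a hydrogen, the methyl group, C1 and C5. C5 bears the aryl ring and no hydrogen, and it is doubly bonded to C2, which carries one hydrogen. C4 is a methylene group that links C2 to O9. The ring double bond C5-C2 therefore stands between C6 and C4, and each of these two atoms holds one of the ring bonds that break. Two bonds break, C6-C1 and C4-O9, and no bond forms between atoms that were unbonded in the reactant. C1-O9 rises to a double bond, C6-C5 rises to a double bond, C2-C4 rises to a double bond, and C5-C2 drops to a single bond. No hydrogen changes its atom. The ring is gone in the open-chain diene `[CH2:4]=[CH:2]/[C:5](=[CH:6]/C)c1ccc(OC)cc1`, whose new double bonds leave C4 as a methylene end and C6 with its methyl group and one hydrogen. C1, O9 and the carbonyl oxygen leave as carbon dioxide `O=C=O`. The geometries come from B3LYP-D3(BJ)/def2-SVP; the barriers, electronic energies in the gas phase, count from the reactant at its lowest located minimum. This step's barrier reads 36.6 kcal/mol at B3LYP-D3(BJ)/def2-SVP and 34.0 kcal/mol at B3LYP-D3(BJ)/def2-TZVP, a move by -2.6 kcal/mol. Among the 476 steps of its class computed alike the median move is -2.9 kcal/mol; between -3.5 kcal/mol and -2.3 kcal/mol lie eight of ten: this step lies inside that span. What to allow for on a next step of this class computed alike: 0.6 kcal/mol around the barrier at B3LYP-D3(BJ)/def2-SVP with the class's median added, as in eight of ten or more of these steps. For this step too the sum came within the allowance: 33.7 kcal/mol, 0.3 kcal/mol from its barrier at B3LYP-D3(BJ)/def2-TZVP.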